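`C[C:3](=[O:2])/[CH:8]=[CH:9]\[O:5][CH:7]=O`

Start with what is drawn. C3 carries a methyl group and the carbonyl oxygen O2. Its neighbour C8 is double-bonded to C9, and C9 holds O5, which bears the formyl carbon C7. The step as drawn: `C[C:3](=[O:2])/[CH:8]=[CH:9]\[O:5][CH:7]=O>>C/[C:3]([O:2][CH:7]=O)=[CH:8]/[CH:9]=[O:5]`.

The step drawn here, read from left to right, is a 1,5-shift of an acyl group between the two oxygens of an enol ester of a 1,3-dicarbonyl compound.

O2-C7 forms and O5-C7 breaks. Along the chain, C3-C8 rises to a double bond and C9-O5 rises to a double bond, while O2-C3 drops to a single bond and C8-C9 drops to a single bond.

What should this cost? The forecaster reasoned that O2 could reach C7 across the cis chain. It pictured a tetrahedral carbon at C7 with partial bonds to both oxygens. It expected a formyl group to migrate far less easily than a hydrogen. The forecaster expected the ketone oxygen to attack readily with help from the methyl group. It also expected O5 to leave easily as a conjugated enolate oxygen.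

For the two ends, the forecaster reasoned that the sides would be near mirror images. It expected the ketone carbonyl of the reactant to be more stable than the aldehyde carbonyl of the product. The forecaster expected the product to gain from its more substituted alkene at C3. It judged that the carbonyl penalty should slightly outweigh this gain, so the product should lie above the reactant.

Now the energies. Barriers are counted from the reactant at its lowest located minimum; unless something else is named they are given in electronic energy, in the gas phase, at ωB97M-V/def2-TZVP//B3LYP-D3(BJ)/def2-SVP. For this saddle point the calculation gives a barrier of 15.9 kcal/mol in electronic energy above the reactant at its lowest located minimum at ωB97M-V/def2-TZVP//B3LYP-D3(BJ)/def2-SVP in the gas phase. The blind forecast of 25.0 kcal/mol for the barrier in electronic energy above the reactant at its lowest located minimum at ωB97M-V/def2-TZVP//B3LYP-D3(BJ)/def2-SVP in the gas phase was 9.1 kcal/mol too high.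

The path has a starting point of its own, which gives a barrier of 12.9 kcal/mol in electronic energy above the minimum at the reactant end of the path at ωB97M-V/def2-TZVP//B3LYP-D3(BJ)/def2-SVP in the gas phase.

Next, the same geometries at other levels. The barrier in electronic energy above the reactant at its lowest located minimum in the gas phase, always with the saddle point and the minima on both sides as optimised at B3LYP-D3(BJ)/def2-SVP, comes to 14.5 kcal/mol at B3LYP-D3(BJ)/def2-SVP, 14.3 kcal/mol at B3LYP-D3(BJ)/6-31G(d), 14.0 kcal/mol at PBE0-D3(BJ)/def2-SVP and 15.9 kcal/mol at ωB97M-V/def2-TZVP. With the basis set swapped, in electronic energy in the gas phase, the change from B3LYP-D3(BJ)/def2-SVP to B3LYP-D3(BJ)/6-31G(d)//B3LYP-D3(BJ)/def2-SVP moves the barrier, counted from the reactant at its lowest located minimum, by 0.2 kcal/mol, which counts as about the same. With the functional swapped, in electronic energy in the gas phase, the change from B3LYP-D3(BJ)/def2-SVP to PBE0-D3(BJ)/def2-SVP//B3LYP-D3(BJ)/def2-SVP moves the barrier, counted from the reactant at its lowest located minimum, by 0.5 kcal/mol, which counts as about the same.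

Where does the step lead? The path ends with a reaction energy of 0.4 kcal/mol in electronic energy between the minima at the two ends of the path at ωB97M-V/def2-TZVP//B3LYP-D3(BJ)/def2-SVP in the gas phase. The geometry's own level gives a reaction energy of -0.3 kcal/mol in electronic energy between the minima at the two ends of the path at B3LYP-D3(BJ)/def2-SVP in the gas phase. The step also has a reaction energy of 2.7 kcal/mol in electronic energy between the separate, relaxed molecules of the two sides at ωB97M-V/def2-TZVP//B3LYP-D3(BJ)/def2-SVP in the gas phase. The blind forecast of 2.0 kcal/mol for the reaction energy in electronic energy between the separate, relaxed molecules of the two sides at ωB97M-V/def2-TZVP//B3LYP-D3(BJ)/def2-SVP in the gas phase was 0.7 kcal/mol too low, which counts as a hit.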